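Start with what the forecaster could see, and what it could not. It had the two drawn structures, the list of bonds that change, and the method; it had no number from the calculation. You can read the same drawing yourself: `CC(O[N:4]=[O:2])C(C)[OH:7]>>CC1O[N:4]([OH:2])[O:7]C1C`. The reactant `CC([OH:7])C(C)O[N:4]=[O:2]` carries a free hydroxyl group on one carbon and a nitrite ester on the neighbouring carbon. In the product `CC1O[N:4]([OH:2])[O:7]C1C` a ring of five atoms has closed. O7-N4 forms, O2-H7 forms, and O7-H7 breaks. The four reacting atoms O7, N4, O2 and H7 make a ring of four atoms at the transition state.

How did the reasoning go from there? The forecaster reasoned that a hydroxyl group adding across the nitrogen-oxygen double bond through four centres should be costly. It thought the hydrogen would have to travel at an awkward angle, and it thought that no outside base would be there to pass it on. The forecaster judged the product to be the weaker species, so it expected an energy rise from reactant to product. From that rise the forecaster inferred that the transition state should look like the product. The new bond to nitrogen was expected to be close to a normal single bond in length. The hydrogen was expected to sit closer to its destination oxygen than to its origin.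

Now the calculation, geometry to begin with. What does the saddle point look like? The calculation gives 2.00 Å for O7-N4 and 1.14 Å for O2-H7 and 1.39 Å for O7-H7 at the transition state. For the end points it gives O7-N4 measuring 1.47 Å at the product end of the path and O2-H7 measuring 0.98 Å. A word on terms: by bond order is meant the Wiberg bond order in the IAO basis, by charge the IAO charge, at B3LYP-D3(BJ)/def2-SVP. How far have the bonds come? According to the calculation, O7-N4 has made 50% of its change in bond order at the transition state, and O2-H7 has made 63% of its change in bond order. Over the whole set, the three forming and breaking bonds have made 58% of their change in bond order on average. As for the course of the path, the path has a single stage.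

Then the energies, and the convention comes with them: unless something else is named, an energy here is an electronic energy at ωB97M-V/def2-TZVP on geometries from B3LYP-D3(BJ)/def2-SVP in the gas phase, and a barrier is counted from the minimum at the reactant end of the path. How high is the climb? The calculation gives a barrier of 66.2 kcal/mol in electronic energy above the minimum at the reactant end of the path at ωB97M-V/def2-TZVP//B3LYP-D3(BJ)/def2-SVP in the gas phase. For the two ends it gives a reaction energy of 33.9 kcal/mol in electronic energy between the minima at the two ends of the path at ωB97M-V/def2-TZVP//B3LYP-D3(BJ)/def2-SVP in the gas phase.

Go through the items one by one. On the barrier: the blind forecast of 38.0 kcal/mol for the barrier in electronic energy above the minimum at the reactant end of the path at ωB97M-V/def2-TZVP//B3LYP-D3(BJ)/def2-SVP in the gas phase came out 28.2 kcal/mol too low. On the place of the transition state along the path: the blind forecast that the transition state would be late does not hold: the transition state is central. On the bond from oxygen to nitrogen: the blind forecast of 1.75 Å for O7-N4 at the transition state came out 0.25 Å too short. On the bond from the terminal oxygen to the hydrogen: the forecast of 1.25 Å for O2-H7 came out 0.11 Å too long, which counts as a hit.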